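Groups at the reacting atoms, read straight off the drawing: `C[N-:6][N+:9]#[C:7]C(F)(F)F.C=CC[CH:2]=[CH2:4]>>C=CC[C@@H:2]1[C:7](C(F)(F)F)=[N:9][N:6](C)[CH2:4]1`. As drawn, from left to right, this step is a 1,3-dipolar cycloaddition of a nitrile imine to an alkene. On the left, the nitrile imine is a three-atom chain of one carbon and two nitrogens. C7 carries a trifluoromethyl group and is triple-bonded to N9. N9 bears the formal positive charge and is joined to N6, which bears the formal negative charge and a methyl group. The other molecule on the left is a diene: a five-carbon chain with a terminal double bond at each end and one methylene between them. Its reacting double bond is C2-C4. C4 is a methylene end with two hydrogens, and C2 carries one hydrogen and an allyl group. On the right stands one molecule, a five-membered ring built from C2, C7, N9, N6 and C4, and neither nitrogen carries a formal charge there. Two bonds are new: C7-C2 forms and N6-C4 forms. C2-C4 drops to a single bond. C7-N9 is a double bond on the right, the one double bond in the ring. In the product, C2 is a stereocentre, drawn with one configuration. The geometries come from B3LYP-D3(BJ)/def2-SVP and stay the same at both levels; each reaction energy is taken between the separate, relaxed molecules of the two sides; electronic energies in the gas phase are used throughout. For this step the calculation gives a reaction energy of -72.0 kcal/mol at M06-2X/def2-TZVP and of -75.0 kcal/mol at ωB97M-V/def2-TZVP: a shift of -3.0 kcal/mol. Among the 323 steps counted for this class, the median shift is -3.4 kcal/mol, with eight of ten between -4.1 kcal/mol and -2.9 kcal/mol; this step, one of those counted, lies inside that span. With a further step of this class in hand, the estimate of the reaction energy at ωB97M-V/def2-TZVP is the value at M06-2X/def2-TZVP less 3.4 kcal/mol, give or take 0.7 kcal/mol, that span's farthest reach from its median; that margin is on the change of level alone. This step by the rule: -72.0 kcal/mol less 3.4 kcal/mol comes to -75.4 kcal/mol, where ωB97M-V/def2-TZVP gives -75.0 kcal/mol; the two values lie 0.4 kcal/mol apart, inside the margin.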